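Bonds to keep track of in `COC[S-:5].C[S:7][S:3]c1ccoc1>>COC[S:5][S:3]c1ccoc1.C[S-:7]`: S5-S3 forms, S3-S7 breaks. The step drawn here, read from left to right, is a thiol-disulfide exchange, in which a thiolate attacks one sulfur of a disulfide and the other sulfur leaves as a thiolate. This calculation treats one thiolate anion and one disulfide in a continuum model of the solvent, with no explicit solvent molecule and with no thiol or added base.

Reading the structures: the formal negative charge stands on S5 on the left and on S7 on the right. S5 is bonded to a methylene carbon that carries a methoxy group. S7 is bonded to a methyl group. The disulfide also holds a five-membered ring with one oxygen atom in it. S3 is bonded to a carbon of that ring and keeps this bond on both sides of the arrow.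

Open questions for later me: how high is the barrier of this one saddle point? What happens to that height when the kind of energy changes? Which terms move it, and in which direction? Where does the step end up relative to its start?

Convention for these notes: unless something else is named, barriers are counted from the separated molecules and given in electronic energy, in a conductor-like polarizable continuum model of water, at ωB97M-V/def2-TZVP//B3LYP-D3(BJ)/ma-def2-SVP (with p functions on hydrogen); the geometries were optimised in that medium too. On that footing, the bare figure for this saddle point is a 9.2 kcal/mol barrier at ωB97M-V/def2-TZVP//B3LYP-D3(BJ)/ma-def2-SVP (with p functions on hydrogen) in a conductor-like polarizable continuum model of water, in electronic energy, above the separated molecules.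

Now up the ladder of kinds of energy, one term at a time. Zero-point energy is the opening rung: going from electronic energy to electronic energy with zero-point energy at B3LYP-D3(BJ)/ma-def2-SVP (with p functions on hydrogen) in a conductor-like polarizable continuum model of water moves the barrier, counted from the separated molecules, by 0.0 kcal/mol: the two values count as about the same. The enthalpy of activation is the enthalpy of the saddle point minus that of the starting molecules. For this step the calculation places it at a 9.6 kcal/mol barrier at ωB97M-V/def2-TZVP//B3LYP-D3(BJ)/ma-def2-SVP (with p functions on hydrogen) in a conductor-like polarizable continuum model of water, in enthalpy, above the separated molecules.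

Free energy is the next rung: going from electronic energy to free energy (harmonic, 1 atm) at B3LYP-D3(BJ)/ma-def2-SVP (with p functions on hydrogen) in a conductor-like polarizable continuum model of water raises the barrier, counted from the separated molecules, by 11.0 kcal/mol. As an absolute figure, that is a 20.2 kcal/mol barrier at ωB97M-V/def2-TZVP//B3LYP-D3(BJ)/ma-def2-SVP (with p functions on hydrogen) in a conductor-like polarizable continuum model of water, in free energy (harmonic, 1 atm), above the separated molecules. The low modes are the next thing to vary. Treated after Grimme, they give a 21.7 kcal/mol barrier at ωB97M-V/def2-TZVP//B3LYP-D3(BJ)/ma-def2-SVP (with p functions on hydrogen) in a conductor-like polarizable continuum model of water, in free energy (low modes after Grimme, 1 atm), above the separated molecules.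

Then comes the standard state. The harmonic treatment with the molar standard state stands at an 18.3 kcal/mol barrier at ωB97M-V/def2-TZVP//B3LYP-D3(BJ)/ma-def2-SVP (with p functions on hydrogen) in a conductor-like polarizable continuum model of water, in free energy (harmonic, 1 M), above the separated molecules. The Grimme treatment with the molar standard state stands at a 19.8 kcal/mol barrier at ωB97M-V/def2-TZVP//B3LYP-D3(BJ)/ma-def2-SVP (with p functions on hydrogen) in a conductor-like polarizable continuum model of water, in free energy (low modes after Grimme, 1 M), above the separated molecules.

Every one of these figures belongs to one and the same saddle point. Where does the step lead? The step has a reaction energy of 3.1 kcal/mol at ωB97M-V/def2-TZVP//B3LYP-D3(BJ)/ma-def2-SVP (with p functions on hydrogen) in a conductor-like polarizable continuum model of water, in electronic energy, between the minima at the two ends of the path. It also has a reaction energy of 1.7 kcal/mol at B3LYP-D3(BJ)/ma-def2-SVP (with p functions on hydrogen) in a conductor-like polarizable continuum model of water, in electronic energy, between the minima at the two ends of the path.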